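`FC(F)(F)[C:5]([CH:7]=[CH2:4])=[O:1].C1CO[CH:2]=[CH:6]C1>>FC(F)(F)[C:5]1=[CH:7][CH2:4][C@@H:2]2OCCC[C@@H:6]2[O:1]1`

`[CH2:4]=[CH:7][CH:5]=[O:1].C1CO[CH:2]=[CH:6]C1>>C1CO[C@H:2]2[CH2:4][CH:7]=[CH:5][O:1][C@H:6]2C1`

The two reactions drawn here belong to one class: read from left to right, each is a hetero-Diels-Alder reaction of a heterodiene with an alkene.

What stays the same in both reactions is the alkene and the way it is joined. The trifluoroacetyl member and the formyl member each take dihydropyran, a six-membered cyclic enol ether whose double bond C2-C6 has the ring oxygen attached at C2. Its partner in each member is a vinyl carbonyl compound, in which the heterodiene runs from O1 through C5 and C7 to the methylene end C4. In both members two bonds form, C4-C2 and O1-C6. C2-C6, C4-C7 and C5-O1 each drops to a single bond, and C7-C5 rises to a double bond. The one group that is changed stands on C7: a trifluoroacetyl group in the trifluoroacetyl member, a formyl group in the formyl member. Both groups hold C5 and O1, so the change lies inside the heterodiene itself. On C5 the trifluoroacetyl member carries a trifluoromethyl group and the formyl member a hydrogen. C5 takes no new neighbour, and it is bonded to O1, which does. Each product is a fused bicycle of two six-membered rings sharing C2-C6, the new ring being O1, C5, C7, C4, C2 and C6.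

Both members' barriers are counted from the separated molecules; the energies at both levels rest on the geometries optimised at B3LYP-D3(BJ)/def2-SVP; gaps of 1.0 kcal/mol or less are left uncalled; the barriers are told in electronic energy, in the gas phase.

The trifluoroacetyl member comes to a barrier of 23.4 kcal/mol at M06-2X/def2-TZVP, the formyl member to one of 30.1 kcal/mol, a gap of 6.7 kcal/mol with the trifluoroacetyl member as the lower.

The barriers at ωB97M-V/def2-TZVP are 23.6 kcal/mol for the trifluoroacetyl member and 30.3 kcal/mol for the formyl member; the trifluoroacetyl member's is the lower by 6.7 kcal/mol.

Between M06-2X/def2-TZVP and ωB97M-V/def2-TZVP the two barriers move by +0.2 kcal/mol (the trifluoroacetyl member) and +0.2 kcal/mol (the formyl member): taken as the formyl member's barrier less the trifluoroacetyl member's, the gap is +6.7 kcal/mol before the change and after, no move to the tenth.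

With 112 pairs of 141 reactions of this class counted, a barrier's move has a median size of 0.4 kcal/mol, a gap's move one of 0.3 kcal/mol, and eight of ten gaps move by no more than 0.4 kcal/mol; 69 of the pairs have a gap that is called at M06-2X/def2-TZVP: at ωB97M-V/def2-TZVP the order is kept in 66 of these, turned round in none and too close to call in 3; the count holds this pair too.

When a further pair of the class is taken up, take the gap at M06-2X/def2-TZVP as the estimate of the gap at ωB97M-V/def2-TZVP, usually to within 0.4 kcal/mol; a barrier by itself moves by 0.4 kcal/mol in the median, more than a gap (0.3 kcal/mol) but less than twice as far; none of these numbers says how accurate either level is.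

This pair's own move of the gap, 0.0 kcal/mol, lies within the 0.4 kcal/mol of eight in ten; the trifluoroacetyl member has the lower barrier at M06-2X/def2-TZVP and at ωB97M-V/def2-TZVP alike: the order holds.

How often such an estimate holds was counted on some computed cases of the class; for further cases it may hold less often.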